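`ClC=[C:9]=[O:1].C[C:7](F)=[C:8]=O`

A chlorine and a hydrogen sit on the carbon next to C9, and a methyl group and a fluorine sit directly on C7, in the reaction `ClC=[C:9]=[O:1].C[C:7](F)=[C:8]=O>>C[C@@:7]1(F)/[C:9](=C\Cl)[O:1][C:8]1=O`.

What are the two partners? Each is a ketene: two carbons and an oxygen in a row, joined by two consecutive double bonds. In `[O:1]=[C:9]=CCl` the central carbon C9 is double-bonded to O1 on one side and to the chlorine-bearing carbon on the other. In `C[C:7](F)=[C:8]=O` the central carbon C8 is double-bonded to its own oxygen on one side and to C7 on the other. C7 bears no hydrogen; its two substituents are the methyl group and the fluorine.

What does the product look like? The product `C[C@:7]1(F)[C:8](=O)[O:1]/[C:9]1=C/Cl` carries a four-membered ring, a lactone. Going round this ring, one meets C7, C9, O1 and C8. Each partner gives two neighbouring atoms to it: C9 and O1 from the chloroketene, C7 and C8 from the other ketene.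

Which bonds must change? C7-C9 forms and joins carbon to carbon. C8-O1 forms and joins the central carbon of one partner to the oxygen of the other. C7-C8 drops to a single bond, and C9-O1 drops to a single bond.

What stays as it was? C8 remains double-bonded to its own oxygen, so the carbonyl group of the ring stands beside O1. C9 remains double-bonded to the chlorine-bearing carbon, and that carbon now stands outside the ring. The two oxygens therefore end up in different roles: the chloroketene's oxygen lies in the ring, and the other ketene's oxygen is the carbonyl oxygen. C7 has four different neighbours in the product: the methyl group, the fluorine, C8 and C9.

How high is the saddle point between these structures?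

No structure was relaxed in a solvent: each number there rests on single points at the gas-phase geometries and is set against the gas phase; energies are electronic, at B3LYP-D3(BJ)/def2-SVP, the barrier counted from the complex of the two partners; 0.5 kcal/mol or less counts as about the same. The calculation gives this step a barrier of 14.9 kcal/mol in the gas phase.

For acetonitrile, the conductor-like model lowers the barrier by 1.9 kcal/mol; SMD lowers it by 2.1 kcal/mol. For toluene, the conductor-like model lowers the barrier by 1.1 kcal/mol; SMD lowers it by 1.1 kcal/mol. Of the two solvents in the conductor-like model, acetonitrile gives the lower barrier, by 0.8 kcal/mol.

By charge is meant the IAO charge. The labelled atoms as drawn are C7, C8, C9 and O1: C7-C9 forms, C8-O1 forms, C7-C8 drops to a single bond and C9-O1 drops to a single bond. Signs aside, the labelled atoms bear 0.24 e more charge at the transition state than at the reactant end of the path. In every 100 steps computed alike whose labelled atoms bear over 0.10 e more charge, signs aside, at the transition state, acetonitrile in the conductor-like model lowers the barrier in 73, raises it in 7 and leaves it about the same in 20: this step belongs to the 73 with the lower barrier; in SMD acetonitrile lowers this step's barrier.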